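How high is the barrier of the step `C1C[N+:7]([O-:2])=[CH:5]C1.C[C:4](C(F)(F)F)=[CH2:3]>>C[C@:4]1(C(F)(F)F)[C@@H:5]2CCC[N:7]2[O:2][CH2:3]1`, and how far does that number differ from one level of theory to the next?

In `[O-:2][N+:7]1=[CH:5]CCC1`, C5 is a ring carbon with one hydrogen, joined by a double bond to N7. N7 carries the formal positive charge and bears O2, which carries the formal negative charge. In `[CH2:3]=[C:4](C)C(F)(F)F`, C4 bears a methyl group and a trifluoromethyl group, while C3, at the other end of the double bond, is a methylene end. The labels in the drawing pair C5 with C4 and O2 with C3, and two bonds form: C5-C4 and O2-C3. C5-N7 drops to a single bond, and C4-C3 drops to a single bond. In the product, C3, C4, C5, N7 and O2 make up a new ring of five atoms, and C4 carries both of its groups into that ring.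

The step drawn here, read from left to right, is a 1,3-dipolar cycloaddition of a nitrone to an alkene.

At the saddle point the reacting atoms form a ring of five atoms, and this saddle point is endo, with methyl as the reference group. The saddle point and the minima on both sides were optimised at B3LYP-D3(BJ)/def2-SVP in the gas phase. Every other level here is a single point on those geometries.

Two questions stand open. How high is the barrier at the geometry's own level, and what is the reaction energy there? And how far from that barrier does the value at each other level lie?

For all that comes next, unless the sentence names something else, read every energy as electronic energy at B3LYP-D3(BJ)/def2-SVP in the gas phase and every barrier as measured from the separated molecules. The step has a 6.2 kcal/mol barrier above the separated molecules, in electronic energy at B3LYP-D3(BJ)/def2-SVP in the gas phase. It comes with a -26.5 kcal/mol reaction energy between the separate, relaxed molecules of the two sides, in electronic energy at B3LYP-D3(BJ)/def2-SVP in the gas phase.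

Now one basis set after another. The next level keeps the functional of the geometry's level and exchanges the basis set. What does the step come to there? The calculation arrives at a 6.1 kcal/mol barrier above the separated molecules, in electronic energy at B3LYP-D3(BJ)/6-31G(d)//B3LYP-D3(BJ)/def2-SVP in the gas phase. Beside it stands a -27.8 kcal/mol reaction energy between the separate, relaxed molecules of the two sides, in electronic energy at B3LYP-D3(BJ)/6-31G(d)//B3LYP-D3(BJ)/def2-SVP in the gas phase. Going from B3LYP-D3(BJ)/def2-SVP to B3LYP-D3(BJ)/6-31G(d)//B3LYP-D3(BJ)/def2-SVP, in electronic energy in the gas phase, moves the barrier, counted from the separated molecules, by 0.1 kcal/mol: the two values count as about the same.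

The level after that keeps the same basis set. What does the step come to here? This single point yields a 15.5 kcal/mol barrier above the separated molecules, in electronic energy at B3LYP/6-31G(d)//B3LYP-D3(BJ)/def2-SVP in the gas phase. The two sides then stand at a -19.6 kcal/mol reaction energy between the separate, relaxed molecules of the two sides, in electronic energy at B3LYP/6-31G(d)//B3LYP-D3(BJ)/def2-SVP in the gas phase. Going from B3LYP-D3(BJ)/def2-SVP to B3LYP/6-31G(d)//B3LYP-D3(BJ)/def2-SVP, in electronic energy in the gas phase, raises the barrier, counted from the separated molecules, by 9.3 kcal/mol.

The remaining level differs from the geometry's level in both functional and basis set. What is the barrier on the same structures? The step has a 12.3 kcal/mol barrier above the separated molecules, in electronic energy at M06-2X/def2-TZVP//B3LYP-D3(BJ)/def2-SVP in the gas phase. With it comes a -29.3 kcal/mol reaction energy between the separate, relaxed molecules of the two sides, in electronic energy at M06-2X/def2-TZVP//B3LYP-D3(BJ)/def2-SVP in the gas phase. Going from B3LYP-D3(BJ)/def2-SVP to M06-2X/def2-TZVP//B3LYP-D3(BJ)/def2-SVP, in electronic energy in the gas phase, raises the barrier, counted from the separated molecules, by 6.1 kcal/mol.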